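Let us start with what is on the board. We have `CCC[C:8]#[N+:4][S-:6]` and `c1coc([CH:2]=[CH2:1])c1`. C8 carries the propyl chain and is joined to N4, which bears the formal positive charge. N4 has no substituent of its own and stands between C8 and S6, and S6 bears the formal negative charge. In the partner, C2 carries the furan ring directly, and C1 is a bare methylene end joined to C2 by the double bond. The furan ring stays intact in both products as drawn.

Now the fork. The same two ends of one molecule meet the same two ends of the other, and the question is only which meets which. On the substituted carbon at carbon path, C8-C2 forms and S6-C1 forms: `CCC[C:8]#[N+:4][S-:6].c1coc([CH:2]=[CH2:1])c1>>CCC[C:8]1=[N:4][S:6][CH2:1][C@H:2]1c1ccco1`. On the substituted carbon at sulfur path, C8-C1 forms and S6-C2 forms: `CCC[C:8]#[N+:4][S-:6].c1coc([CH:2]=[CH2:1])c1>>CCC[C:8]1=[N:4][S:6][C@@H:2](c2ccco2)[CH2:1]1`. In both, C8-N4 drops to a double bond and the bond between C1 and C2 drops to a single bond. Each product, `CCC[C:8]1=[N:4][S:6][CH2:1][C@H:2]1c1ccco1` and `CCC[C:8]1=[N:4][S:6][C@@H:2](c2ccco2)[CH2:1]1`, holds a five-membered ring with one sulfur and one nitrogen in it. On one path the carbon with the furan ring ends up beside C8, and on the other it ends up beside S6.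

From the structures alone, what should happen? The forecaster reasoned that the alkene should donate into the dipole and that C8 should be its electrophilic end. That would pair C8 with C1 and send S6 to C2. The forecaster argued that charge or radical character developing at C2 would spread into the furan ring, while the same character at C1 would have no such help. The forecaster thought that the furan ring would meet the propyl chain across the forming carbon-carbon bond on the rival path. It also expected that the two molecules would have their dipole moments roughly opposed when S6 faces C2. The forecaster expected that the substituted carbon at sulfur path would have the lower barrier. The forecaster reasoned that the ends of the dipole should differ only mildly in their frontier coefficients and that the alkene should be only moderately polarized; that would limit the size of the gap.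

What follows is electronic energy at ωB97M-V/def2-TZVP on geometries from B3LYP-D3(BJ)/def2-SVP in the gas phase wherever nothing else is named, with each barrier counted from the separated molecules. On the order of the two barriers, the blind forecast that the substituted carbon at sulfur path would have the lower barrier does not hold: the barrier in electronic energy above the separated molecules at ωB97M-V/def2-TZVP//B3LYP-D3(BJ)/def2-SVP in the gas phase on the substituted carbon at carbon path, 7.2 kcal/mol, is lower than that on the substituted carbon at sulfur path, 8.6 kcal/mol. The blind forecast of 2.5 kcal/mol for the gap by which the substituted carbon at sulfur path would lie below the other, both barriers taken in electronic energy above the separated molecules at ωB97M-V/def2-TZVP//B3LYP-D3(BJ)/def2-SVP in the gas phase, came out 3.9 kcal/mol too large.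

Now we walk each path to its saddle point and look at the bonds being made. Bond orders are Wiberg bond orders in the IAO basis, at B3LYP-D3(BJ)/def2-SVP. The forming bonds are the place to look, and the calculation has C8-C2 at 2.25 Å and S6-C1 at 2.59 Å at the transition state of the substituted carbon at carbon path. C8-C2 stands at 30% of its change in bond order, and S6-C1 stands at 34% of its change in bond order. At the transition state of the substituted carbon at carbon path, S6-C1 and C8-C2 are about equally far along.

Across the fork, the optimised structure shows C8-C1 at 2.17 Å and S6-C2 at 2.95 Å at the transition state of the substituted carbon at sulfur path. C8-C1 stands at 31% of its change in bond order, and S6-C2 stands at 20% of its change in bond order. Where do these two saddle points stand along their paths? The transition state is early in both paths.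

Now we put the two barriers side by side on the board. The barrier in electronic energy above the separated molecules at ωB97M-V/def2-TZVP//B3LYP-D3(BJ)/def2-SVP in the gas phase of the substituted carbon at sulfur path lies 1.4 kcal/mol above that of the substituted carbon at carbon path. At ωB97M-V/def2-TZVP, the substituted carbon at carbon path is favoured over the substituted carbon at sulfur path, of the paths computed.

And what about the two products? The reaction energy in electronic energy between the separate, relaxed molecules of the two sides at ωB97M-V/def2-TZVP//B3LYP-D3(BJ)/def2-SVP in the gas phase on the substituted carbon at carbon path, -47.0 kcal/mol, and that on the substituted carbon at sulfur path, -47.5 kcal/mol, are about the same.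

We have tried two levels, and they name different paths. The barrier in electronic energy above the separated molecules at B3LYP-D3(BJ)/def2-SVP in the gas phase on the substituted carbon at carbon path, 3.1 kcal/mol, is higher than that on the substituted carbon at sulfur path, 2.0 kcal/mol.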